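`COC(=O)[C:3]#[N+:4][S-:5].C[C:6]1=[CH:1]C1`

Two bonds to make, C3-C1 and S5-C6, and none drawn as breaking outright: `COC(=O)[C:3]#[N+:4][S-:5].C[C:6]1=[CH:1]C1>>COC(=O)[C:3]1=[N:4][S:5][C@@:6]2(C)C[C@@H:1]12`. C3-N4 is drawn triple on the left and double on the right. C1-C6 drops to a single bond.

The left partner is an open chain: the ester group on C3, then N4 with the formal plus charge, then S5 with the formal minus charge. S5 is bound to N4 alone there. C3 is bound to the ester carbon and to N4. The right partner is a three-membered ring with a methyl group on one alkene carbon. In labels, C6 is that methyl-bearing carbon, C1 bears a hydrogen, and an unlabelled methylene carbon completes the ring. C6 is bound to C1, the methyl carbon and the methylene carbon; C1 is bound to C6, the methylene carbon and its hydrogen. The drawn product has a five-membered ring fused to the three-membered ring. Going round the new ring one meets C3, N4, S5, C6 and C1. The chain gives three of those atoms, the ring partner two.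

As drawn, from left to right, this step is a 1,3-dipolar cycloaddition of a nitrile sulfide to an alkene.

Two conventions for these notes. What follows is electronic energy at B3LYP-D3(BJ)/def2-SVP in the gas phase wherever nothing else is named, with each barrier counted from the complex of the two partners. By bond order is meant the Wiberg bond order in the IAO basis, by charge the IAO charge.

The atoms to watch are the pairs C3 with C1 and S5 with C6. In the calculation, at 1% of the stretch of the path in which the bonds change the electronic energy at B3LYP-D3(BJ)/def2-SVP in the gas phase is 3.7 kcal/mol above the complex of the two partners, with C3-C1 at 2.58 Å (bond order 0.07), S5-C6 at 3.18 Å (0.05).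

Where does the transition state lie? The transition state lies at 18% of the stretch of the path in which the bonds change. How far have the bond changes come there? Judged by how far the bond changes have come at the transition state, 17% on average (under 40% early, over 60% late), the transition state is early; the per cent of the stretch says where it lies on the way, which is another measure. How high is the barrier? The optimised saddle point carries a barrier in electronic energy above the complex of the two partners at B3LYP-D3(BJ)/def2-SVP in the gas phase that comes to 5.6 kcal/mol. Right beside it stands a barrier in electronic energy above the complex of the two partners at ωB97M-V/def2-TZVP//B3LYP-D3(BJ)/def2-SVP in the gas phase that comes to 8.3 kcal/mol.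

Along the path the bonds change in one stage.

Back to the pairs C3 with C1 and S5 with C6, read off once again: at 98% of the stretch of the path in which the bonds change the electronic energy at B3LYP-D3(BJ)/def2-SVP in the gas phase is 58.0 kcal/mol below the complex of the two partners, with C3-C1 at 1.51 Å (bond order 1.00), S5-C6 at 2.08 Å (0.86).

At 98% of that stretch the path is not yet at its end: the energy there lies 9.1 kcal/mol above the minimum at the product end of the path. This step carries a reaction energy in electronic energy between the minima at the two ends of the path at B3LYP-D3(BJ)/def2-SVP in the gas phase that comes to -67.1 kcal/mol. For steps of this kind the more reliable ωB97M-V/def2-TZVP puts the reaction energy about 10 kcal/mol lower than B3LYP-D3(BJ)/def2-SVP does, which would make it about -77 kcal/mol for this step.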